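`N#Cc1ccc(/[CH:4]=[CH:5]/[CH2:7][B:8](Cl)Cl)cc1`

What does exchanging the 4-cyanophenyl group on C4 for a trimethylsilyl group do to the barrier and the transition state of this boron shift?

The 4-cyanophenyl member is drawn as `N#Cc1ccc(/[CH:4]=[CH:5]/[CH2:7][B:8](Cl)Cl)cc1`, the trimethylsilyl member as `C[Si](C)(C)/[CH:4]=[CH:5]/[CH2:7][B:8](Cl)Cl`. In both, the dichloroboryl group, with its boron B8, stands on the methylene end C7, C7 is joined to C5, and C5 carries a double bond to C4. The varied group sits on C4 itself, an atom that gains a bond. The step is drawn as `N#Cc1ccc(/[CH:4]=[CH:5]/[CH2:7][B:8](Cl)Cl)cc1>>N#Cc1ccc([C@H:4]([CH:5]=[CH2:7])[B:8](Cl)Cl)cc1`. B8-C4 forms, B8-C7 breaks, C5-C4 drops to a single bond and C7-C5 rises to a double bond.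

From the structures the forecaster reasoned that the aryl ring would extend the delocalized allyl framework at the transition state. The forecaster argued that the cyano group would make that ring a good acceptor for partial negative charge on C4. The forecaster judged that this stabilization should outweigh the conjugation lost from the reactant double bond. The forecaster thought that the trimethylsilyl group would stabilize the allylic framework only weakly and would offer no extended pi system. The forecaster expected the 4-cyanophenyl member to have the lower barrier and named a size for the gap.

The level is ωB97M-V/def2-TZVP//B3LYP-D3(BJ)/def2-SVP in the gas phase and the energies are given in electronic energy, unless something else is named; a barrier is counted from the reactant at its lowest located minimum. The blind forecast that the 4-cyanophenyl member would have the lower barrier does not hold: the barrier in electronic energy above the reactant at its lowest located minimum at ωB97M-V/def2-TZVP//B3LYP-D3(BJ)/def2-SVP in the gas phase for the 4-cyanophenyl member, 22.7 kcal/mol, is higher than that for the trimethylsilyl member, 19.0 kcal/mol. Concerning the size of the gap, the blind forecast of 2.0 kcal/mol for the gap by which the 4-cyanophenyl member would lie below the other, both barriers taken in electronic energy above the reactant at its lowest located minimum at ωB97M-V/def2-TZVP//B3LYP-D3(BJ)/def2-SVP in the gas phase, came out 5.7 kcal/mol too large. From one member to the other, the barrier in electronic energy above the reactant at its lowest located minimum at ωB97M-V/def2-TZVP//B3LYP-D3(BJ)/def2-SVP in the gas phase of the 4-cyanophenyl member lies 3.7 kcal/mol above that of the trimethylsilyl member.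

What do the two transition states look like, bond by bond? By bond order is meant the Wiberg bond order in the IAO basis, at B3LYP-D3(BJ)/def2-SVP. The varied group stands on C4. The bond to ask about next is B8-C4. The two members are about the same in the B8-C4 distance and the synchronicity, all at the transition state. The optimised 4-cyanophenyl structure has B8-C4 at 1.77 Å and B8-C7 at 1.89 Å at the transition state of the 4-cyanophenyl member. The optimised trimethylsilyl structure has B8-C4 at 1.77 Å and B8-C7 at 1.84 Å at the transition state of the trimethylsilyl member. For the bond that breaks, B8-C7 at the transition state of the trimethylsilyl member, 1.84 Å, is shorter than that bond at the transition state of the 4-cyanophenyl member, 1.89 Å.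

Taking both reacting bonds in one figure for each member, the mean share of their change in bond order that the two forming and breaking bonds have made at the transition state of the 4-cyanophenyl member, 57%, is larger than that at the transition state of the trimethylsilyl member, 50%. Within the members, at the transition state of the 4-cyanophenyl member, B8-C4 is further along than B8-C7, and at the transition state of the trimethylsilyl member, B8-C7 is less advanced than B8-C4. As for the place of the saddle point on the path, the transition state is central in both members.

Where the step ends is the remaining question, and there the reaction energy in electronic energy between the separate, relaxed molecules of the two sides at ωB97M-V/def2-TZVP//B3LYP-D3(BJ)/def2-SVP in the gas phase for the 4-cyanophenyl member, 4.7 kcal/mol, is higher than that for the trimethylsilyl member, -4.9 kcal/mol. On the level used for the geometries, the barrier in electronic energy above the reactant at its lowest located minimum at B3LYP-D3(BJ)/def2-SVP in the gas phase for the trimethylsilyl member, 21.2 kcal/mol, is lower than that for the 4-cyanophenyl member, 26.3 kcal/mol.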